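Notes to self on two silyl shifts. The pentafluorophenyl member: `Fc1c(F)c(F)c([C:4]2=[CH:5][CH:2]=[CH:3][C@@H:8]2[SiH3:9])c(F)c1F>>Fc1c(F)c(F)c([C:4]2([SiH3:9])[CH:5]=[CH:2][CH:3]=[CH:8]2)c(F)c1F`. The methoxy member: `CO[C:4]1=[CH:5][CH:2]=[CH:3][C@@H:8]1[SiH3:9]>>CO[C:4]1([SiH3:9])[CH:5]=[CH:2][CH:3]=[CH:8]1`. Each of the two reactions drawn here, read from left to right, is a [1,5]-sigmatropic shift of a silyl group around a cyclopentadiene ring.

One thing differs between the two structures: the group on C4, pentafluorophenyl in the pentafluorophenyl member and methoxy in the methoxy member. In the pentafluorophenyl member, one carbon of the aryl ring is bonded straight to C4, and each of the five other carbons of that ring bears a fluorine. In the methoxy member, the oxygen is bonded to C4 and carries a methyl group. Everything else is shared, labels included.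

Each reactant is built on a five-membered carbon ring with two double bonds and one saturated carbon. The ring runs C4, C5, C2, C3, C8 and back to C4. As drawn, C4-C5 and C2-C3 are the double bonds. C8 is the saturated carbon, with one hydrogen and the silyl group, whose silicon is Si9. C4 is the direct neighbour of C8.

In both reactions the Si9-C8 bond breaks and the Si9-C4 bond forms. In the ring, C4-C5 and C2-C3 drop to single bonds, and C8-C3 and C5-C2 rise to double bonds. So the changed group sits directly on an atom that gains a bond, next to C8, the atom that loses silicon.

Each product is a cyclopentadiene whose saturated ring carbon is now C4, bearing both the silyl group and the changed group. C8 keeps its one hydrogen and is part of a double bond.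

One set of geometries, from B3LYP-D3(BJ)/def2-SVP, serves both kinds of energy, and the harmonic frequencies come from there too; both members' barriers are counted from the reactant at its lowest located minimum; no lower barrier is named where the two lie within 1.0 kcal/mol; the barriers are given at B3LYP-D3(BJ)/def2-SVP, in the gas phase, all of them; a free energy here means 298.15 K and an ideal gas at 1 atm for every molecule.

In electronic energy, the pentafluorophenyl member has a barrier of 17.7 kcal/mol and the methoxy member one of 20.9 kcal/mol: the pentafluorophenyl member has the lower barrier, by 3.2 kcal/mol.

For the pentafluorophenyl member the barrier in free energy is 18.5 kcal/mol, for the methoxy member it is 21.2 kcal/mol; between the two lies a gap of 2.7 kcal/mol, the pentafluorophenyl member being the lower.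

The change from electronic energy to free energy moves the pentafluorophenyl member's barrier by +0.8 kcal/mol and the methoxy member's by +0.3 kcal/mol; the gap between the two, counted as the methoxy member's barrier less the pentafluorophenyl member's, changes from +3.2 kcal/mol to +2.7 kcal/mol, by 0.5 kcal/mol.

Across 132 counted pairs of 107 reactions in this class, a gap moves by 0.3 kcal/mol in the median where a barrier moves by 0.5 kcal/mol (sizes alone), and by 0.6 kcal/mol or less in eight pairs of ten; the order that is called in electronic energy, in 98 pairs, stands in free energy in 93, is turned round in none and is too close to call in 5; this pair is one of those counted.

When a further pair of the class is taken up, the gap in free energy is estimated as the gap in electronic energy, plus or minus 0.6 kcal/mol in eight cases of ten; against a gap's 0.3 kcal/mol, a barrier's own median move is 0.5 kcal/mol: more, but not twice as much; these numbers leave aside how near the harmonic treatment comes to the truth.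

For this pair the gap's move is 0.5 kcal/mol: within the 0.6 kcal/mol that covers eight cases of ten; the order of the two holds, with the pentafluorophenyl member the lower in electronic energy as in free energy.

How often such an estimate holds was counted on some computed cases of the class; for further cases it may hold less often.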